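`COC(=O)C[S:7][O:5][CH2:2][C:6]#[C:1]C`

A methyl group sits on the alkyne carbon C1, and the methylene carbon C2 sits on the other alkyne carbon, C6, in the reaction `COC(=O)C[S:7][O:5][CH2:2][C:6]#[C:1]C>>COC(=O)C[S@:7]([C:1](C)=[C:6]=[CH2:2])=[O:5]`. C2 links C6 to O5, and O5 is singly bonded to the sulfur atom S7. Besides O5, S7 carries a methylene group that leads on to a methyl ester group. The reactant is an open chain with a carbon-carbon triple bond between C1 and C6 and a single bond between sulfur and oxygen. At the transition state, C1, C6, C2, O5 and S7 form a ring of five atoms. In this step the new bond C1-S7 forms between the methyl-bearing alkyne carbon and sulfur, and C2-O5 breaks, which detaches O5 from the carbon chain. C6-C2 rises to a double bond, O5-S7 rises to a double bond, and C1-C6 goes from a triple to a double bond. What is new in the product is an allene unit, with C6 doubly bonded to both C1 and C2, and a stereocentre at S7, which now bears C1 and a doubly bonded O5.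

A card (the numbers of one class's reactions, counted together) of this reaction's class rests on 35 reactions that we have computed ourselves; each is, as drawn, a [2,3]-sigmatropic rearrangement of a propargylic sulfenate to an allenyl sulfoxide; without exception they start from a propargylic methanesulfenate with a group on the alkyne's end carbon or the carbon that bears oxygen, or a propargylic sulfenate with a group on the alkyne's end carbon and a CH2 group on sulfur. Electronic energies throughout, at ωB97M-V/def2-TZVP//B3LYP-D3(BJ)/def2-SVP in the gas phase; barriers are measured from the minimum at the reactant end of the path. The card's barriers: median 22.0 kcal/mol; eight in ten from 15.6 kcal/mol to 23.9 kcal/mol. Estimating each member by the median of all the others gives a mean absolute error of 1.9 kcal/mol, and 74% of the members come out within two kcal/mol. For this reaction the estimate, the median of the other members, is 22.0 kcal/mol. Computed, this reaction's barrier comes to 22.7 kcal/mol. Against the card's middle eight tenths this barrier lies inside the span. By 0.7 kcal/mol the estimate is too low: a miss smaller than the card's mean error, 1.9 kcal/mol. At the saddle point, C1-S7 spans 2.08 Å to 2.57 Å over the card's middle eight tenths, is estimated at 2.31 Å and calculated at 2.32 Å; C2-O5 spans 1.77 Å to 1.97 Å over the card's middle eight tenths, is estimated at 1.92 Å and calculated at 2.04 Å.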